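`C=[CH:7][O:3][CH:4]=[CH2:5]`

Between C7, O3, C4 and C5, which bonds have to be made and broken in `C=[CH:7][O:3][CH:4]=[CH2:5]>>C=[CH:7][CH2:5][CH:4]=[O:3]`? This step is classed by the bonds that change in it: a carbon-carbon bond forms, a carbon-oxygen bond breaks, a carbon-oxygen single bond becomes a double bond and a carbon-carbon double bond becomes a single bond; the other members are steps that start from one molecule, taken from a public data set and computed anew, that share this pattern. Membership goes by the changing bonds and by which of them share an atom, not by what else the molecule bears; the largest member has 10 non-hydrogen atoms.

Now look at the molecule itself. What is the reactant? It is divinyl ether, with O3 as the one atom linking two vinyl groups. O3 carries C7 on one side and C4 on the other. C7 bears one hydrogen and a double bond to an unlabelled methylene end. C4 bears one hydrogen and a double bond to C5, and C5 is a methylene end with two hydrogens. What else sits on the reacting atoms? Nothing: you see no further substituent anywhere. Where do the changes fall, bond by bond? C7-O3 breaks and C7-C5 forms, C4-O3 rises to a double bond, and C4-C5 drops to a single bond. At the saddle point, C7, O3, C4 and C5 form a ring of four atoms. What is new in the product? You now find an aldehyde end, where C4 holds O3 as a carbonyl oxygen, and a methylene carbon, C5, that bears the vinyl group of C7.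

Gas phase, electronic energies, barriers from the minimum at the reactant end of the path; the geometries come from B3LYP-D3(BJ)/def2-SVP. This step's barrier reads 80.6 kcal/mol at M06-2X/def2-TZVP and 76.9 kcal/mol at ωB97M-V/def2-TZVP, a move by -3.7 kcal/mol. In its class, 82 steps computed alike, the same change comes to -3.0 kcal/mol in the median and to between -3.8 kcal/mol and -1.1 kcal/mol in eight of ten: this step lies inside that span. Add the class's median to a barrier at M06-2X/def2-TZVP: in eight of ten or more of these steps the sum lay within 1.9 kcal/mol of the barrier at ωB97M-V/def2-TZVP; on a next step of the class allow for as much. Taken as it is, this step's barrier at M06-2X/def2-TZVP misses the one at ωB97M-V/def2-TZVP by 3.7 kcal/mol; the class's median added gives a sum of 77.6 kcal/mol, 0.7 kcal/mol away: within the allowance. This step is one of the 82 steps counted.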